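Where, between the two sides of `CC(C)C[N+:9]([BH-:5](C)C)=[CH2:7]>>CC(C)C[N:9]([B:5](C)C)[CH3:7]`, does the saddle point lie?

As drawn, from left to right, this step is a hydride shift from boron to carbon in the Lewis adduct of a borane and an imine. The step starts from the Lewis adduct of the borane and the imine, and the B-N bond stays; the saddle point and the path are computed here for that adduct alone, in the gas phase.

What do the drawn structures ask for? On the left, N9 carries the isobutyl group and is bonded to B5 and, by a double bond, to C7, a methylene end. B5 bears two methyl groups and H5. The drawing puts a formal plus charge on N9 and a formal minus charge on B5. On the right both formal charges are gone, C7 has become a methyl group on N9, and B5 keeps its two methyl groups. One bond forms, H5-C7, and one breaks, B5-H5. C7-N9 drops to a single bond. B5 and C7 are both neighbours of N9, so H5 moves between two atoms that share a neighbour.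

How long are the two reacting bonds at the top of the path? The step starts with B5-H5 measuring 1.23 Å at the reactant end of the path. The optimised saddle point has H5-C7 at 1.93 Å and B5-H5 at 1.27 Å at the transition state. The step finishes with H5-C7 measuring 1.09 Å at the product end of the path.

How far has each of these bonds come? Bond orders are Wiberg bond orders in the IAO basis and charges are IAO charges, at B3LYP-D3(BJ)/def2-SVP. The hydrogen in transit shows an H5-C7 bond order of 0.11 at the transition state and a B5-H5 bond order of 0.77. H5-C7 stands at 11% of its change in bond order, and B5-H5 stands at 19% of its change in bond order. On average the two forming and breaking bonds stand at 15% of their change in bond order.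

What of the two bonds at N9? This atom shows a C7-N9 bond order of 1.54 and a B5-N9 bond order of 0.57.

What charge does H5 carry on its way, and what happens at C7? H5 has a charge of -0.06 e on H5 at the reactant end of the path and then a charge of -0.01 e on H5 at the transition state. C7 has a charge of -0.08 e on C7 at the reactant end of the path and then a charge of 0.00 e on C7 at the transition state.

So where does the saddle point lie? This is an early transition state, and the path has a single stage.

How high is the climb to it? Here the level is ωB97M-V/def2-TZVP//B3LYP-D3(BJ)/def2-SVP in the gas phase, energies are told in electronic energy and a barrier is measured from the reactant at its lowest located minimum, save where something else is named. The calculation gives a barrier of 27.3 kcal/mol in electronic energy above the reactant at its lowest located minimum at ωB97M-V/def2-TZVP//B3LYP-D3(BJ)/def2-SVP in the gas phase.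

And where does the step end? The path closes with a reaction energy that comes to -35.1 kcal/mol in electronic energy between the reactant and the product, each at its lowest located minimum at ωB97M-V/def2-TZVP//B3LYP-D3(BJ)/def2-SVP in the gas phase.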